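Trust nothing that cannot be checked, and start with the drawing. The amine borane `[BH3-:1][NH2+:7]C1CC1` carries a three-membered carbon ring. That ring is bonded to N7, which also holds H7, a second hydrogen and B1. B1 holds H1 and two further hydrogens. N7 is drawn with a positive formal charge and B1 with a negative one. The partner `[O:9]=[CH:6]Cc1ccco1` has a carbonyl group. Its carbon, C6, holds one hydrogen and a methylene group, and its oxygen, O9, is double-bonded to C6. The methylene group leads on to a five-membered ring containing one oxygen atom.

With the atoms labelled, the whole step is `C1CC1[NH2+:7][BH3-:1].c1coc(C[CH:6]=[O:9])c1>>C1CC1[NH:7][BH2:1].c1coc(C[CH2:6][OH:9])c1`. The step drawn here, read from left to right, is a transfer of two hydrogens from an amine borane to a carbonyl group. Set the two sides against each other. H7-N7 and B1-H1 break, H1-C6 and H7-O9 form, and C6-O9 drops to a single bond. H1 moves from B1 to C6, and H7 moves from N7 to O9. Both formal charges are gone on the right-hand side.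

Now the terms of the calculation. Unless the sentence names something else, read every energy as electronic energy at B3LYP-D3(BJ)/def2-SVP in the gas phase and every barrier as measured from the complex of the two partners. The bond orders are of Wiberg's kind, in the IAO basis and the charges are IAO charges.

Where does the transition state lie? The transition state lies at 47% of the stretch of the path in which the bonds change. At that place H1 and H7 are the atoms to watch: the point at 47% of the stretch of the path in which the bonds change has an electronic energy at B3LYP-D3(BJ)/def2-SVP in the gas phase of 7.7 kcal/mol above the complex of the two partners, with 1.42 Å for H7-O9 (bond order 0.25), 1.38 Å for H1-C6 (0.43), 1.12 Å for H7-N7 (0.63), 1.38 Å for B1-H1 (0.50). How high is that climb? The climb comes out as a 7.7 kcal/mol barrier at B3LYP-D3(BJ)/def2-SVP in the gas phase, in electronic energy, above the complex of the two partners. Beside it stands a 12.4 kcal/mol barrier at ωB97M-V/def2-TZVP//B3LYP-D3(BJ)/def2-SVP in the gas phase, in electronic energy, above the complex of the two partners.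

How much of the bond-order change has happened by then? The four forming and breaking bonds have made 37% of their change in bond order at the transition state, on average: by that measure (under 40% early, over 60% late) it is early; where it lies on the way, in per cent of the stretch, is another measure. Do the two bonds at H7 change together? Along the path H7-O9 and H7-N7 change together. Of the two new bonds, H1-C6 and H7-O9, which has come further at the transition state? At the transition state, H7-O9 is less advanced than H1-C6. And of the two breaking bonds, B1-H1 and H7-N7? B1-H1 is further along than H7-N7 at the transition state. What of the two bonds at H1, B1-H1 and H1-C6? B1-H1 and H1-C6 are about equally far along at the transition state.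

Then H1 and H7 once more: the point at 96% of the stretch of the path in which the bonds change has an electronic energy at B3LYP-D3(BJ)/def2-SVP in the gas phase of 12.8 kcal/mol below the complex of the two partners, with 0.98 Å for H7-O9 (bond order 0.78), 1.11 Å for H1-C6 (0.88), 1.83 Å for H7-N7 (0.09), 1.95 Å for B1-H1 (0.06). The path goes on beyond the point at 96% of that stretch: the energy there is still 8.1 kcal/mol above the minimum at the product end of the path. The calculation gives a reaction energy of -20.9 kcal/mol at B3LYP-D3(BJ)/def2-SVP in the gas phase, in electronic energy, between the minima at the two ends of the path.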